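`CC(=O)N(C)[C:1]1=[CH:4][C:6](=[O:2])[C:3](=[O:10])[O:7]1`

A nitrogen bearing a methyl group and an acetyl group sits on C1, the ring carbon joined to O7 and C4, in the reaction `CC(=O)N(C)[C:1]1=[CH:4][C:6](=[O:2])[C:3](=[O:10])[O:7]1>>CC(=O)N(C)[C:1]([CH:4]=[C:6]=[O:2])=[O:7].[C-:3]#[O+:10]`. As drawn, from left to right, this step is a loss of carbon monoxide from a furan-2,3-dione to an alpha-oxoketene. The reactant `CC(=O)N(C)[C:1]1=[CH:4][C:6](=[O:2])[C:3](=[O:10])[O:7]1` has a five-membered ring of four carbons and one oxygen, read in the order C1, C4, C6, C3, O7. C1 and C4 share the carbon-carbon double bond of the ring, and C4 carries the single ring hydrogen. C6 is a ketone carbon with O2 as its oxygen. C3 is the adjacent carbonyl carbon with O10 as its oxygen, and its bond to the ring oxygen O7 completes a cyclic ester group. The nitrogen on C1 lies outside the ring, and its bonds to C1, the methyl group and the acetyl group are drawn unchanged on both sides of the arrow.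

Two bonds break, O7-C3 and C3-C6, and both belong to C3, which departs with O10 still attached. Across the arrow, O7-C1 rises to a double bond, C6-C4 rises to a double bond, and C4-C1 drops to a single bond. C3-O10 is a double bond in the reactant and a triple bond in the carbon monoxide `[C-]#[O+]`. C6-O2 is drawn as a double bond on both sides. New in `CC(=O)N(C)[C:1](=[O:7])[CH:4]=[C:6]=[O:2]` is an open chain: O7 is now a carbonyl oxygen on C1, the nitrogen stands between two carbonyl groups, and C4, with its hydrogen, links C1 to a ketene unit in which C6 has double bonds to both C4 and O2.

Counted from the reactant at its lowest located minimum; in this class one molecule passes through the saddle point; all at B3LYP-D3(BJ)/def2-SVP, geometries and harmonic frequencies too, as an ideal gas at 298.15 K and 1 atm. From electronic to Gibbs free energy a barrier adds three changes: zero-point energy, thermal enthalpy, and entropy times minus the temperature. A correction of -3.7 kcal/mol leads from 23.6 kcal/mol in electronic energy to 19.9 kcal/mol in free energy. The entropy term alone comes to -1.7 kcal/mol: a single molecule keeps its translation and nearly all its rotation on the way to the saddle point. 313 reactions counted for the class: a median correction of -4.0 kcal/mol, four in five between -4.5 kcal/mol and -3.2 kcal/mol; here it lies inside that range. Among these reactions a correction of -4.0 kcal/mol brought the electronic barrier to the one in free energy, within a margin of 0.8 kcal/mol, in at least four cases in five. For this reaction the median correction gives 19.6 kcal/mol, the computed barrier 19.9 kcal/mol: a gap of 0.3 kcal/mol, inside the margin.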